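`COC(=O)c1ccc([C:1]2=[CH:3][O:2][C:7]2(C)C)cc1>>COC(=O)c1ccc([C:1]([CH:3]=[O:2])=[C:7](C)C)cc1`

`C[C:7]1(C)[O:2][CH:3]=[C:1]1c1ccccc1>>C[C:7](C)=[C:1](c1ccccc1)[CH:3]=[O:2]`

One class holds both reactions shown: taken from left to right as drawn, either one is a four-electron ring opening of a 2H-oxete.

In the 4-(methoxycarbonyl)phenyl member and the phenyl member alike, the left-hand side is a four-membered ring of one oxygen atom and three carbon atoms. On that side, C1 is doubly bonded to C3, C3 carries one hydrogen and is bonded to O2, O2 is bonded to C7, and C7 carries two methyl groups and is bonded to C1. The right-hand side of each reaction is an open-chain aldehyde, with C3 as its carbonyl carbon attached to C1 and with the two methyl groups on the alkene carbon C7. The O2-C7 bond breaks and the ring is gone. O2-C3 rises to a double bond, C1-C7 rises to a double bond, and C3-C1 drops to a single bond. The two members differ in one group, the aryl group on C1. In the 4-(methoxycarbonyl)phenyl member, this group is a benzene ring bearing an ester group; in the phenyl member, the benzene ring bears no such group. On both sides of each reaction, the aryl group sits directly on C1, an atom whose bonds change. The ester group stands further off, at the ring position opposite the attachment to C1.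

Right-hand side less left-hand side, taken between the reactant and the product, each at its lowest located minimum: that is either member's reaction energy; reaction energies are ranked with their signs, the more negative being the lower, and not ranked at 1.0 kcal/mol or less apart; the structures of reactants and products were optimised once, in the gas phase, and both media use them; the level B3LYP-D3(BJ)/def2-SVP and electronic energy are common to the four reaction energies.

In the gas phase the reaction energy of the 4-(methoxycarbonyl)phenyl member is -18.2 kcal/mol and that of the phenyl member -19.2 kcal/mol: a difference of 1.0 kcal/mol, too close to call.

The 4-(methoxycarbonyl)phenyl member's reaction energy in a conductor-like polarizable continuum model of acetonitrile amounts to -18.3 kcal/mol, the phenyl member's to -19.4 kcal/mol; the difference comes to 1.1 kcal/mol, and the lower value belongs to the phenyl member.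

The difference, the phenyl member's reaction energy less the 4-(methoxycarbonyl)phenyl member's, is what a formal exchange would cost or give: the phenyl member's reaction forwards together with the 4-(methoxycarbonyl)phenyl member's backwards.

On going from the gas phase to the conductor-like model of acetonitrile the reaction energy of the 4-(methoxycarbonyl)phenyl member shifts by -0.1 kcal/mol, the one of the phenyl member by -0.2 kcal/mol: the difference goes from -1.0 kcal/mol to -1.1 kcal/mol, a change of 0.1 kcal/mol.

For this class the count runs over 368 pairs, which draw on 264 reactions: 0.6 kcal/mol is the median size of a difference's change, 1.0 kcal/mol that of a reaction energy's shift; in eight pairs out of ten the change is 1.1 kcal/mol or less; 303 pairs can be ranked in the gas phase, and in the conductor-like model of acetonitrile the ranking is unchanged in 289, reversed in none and lost, as too close, in 14; this pair is one of the pairs counted for the class.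

If a pair is a new one of this class, the difference in the gas phase serves as the estimate in the conductor-like model of acetonitrile, to within 1.1 kcal/mol eight times out of ten; the ranking is kept in 289 of 303 ranked pairs; single reaction energies are shifted more, but less than twice as much: 1.0 kcal/mol against 0.6 kcal/mol in the median; the 1.1 kcal/mol reflects how the differences scatter, not how accurate the continuum model is.

Carried over unchanged, this pair's difference would be off by 0.1 kcal/mol, within the 1.1 kcal/mol allowed; no ranking can be given in the gas phase; in the conductor-like model of acetonitrile the phenyl member is the lower.

How often such an estimate holds was counted on some computed cases of the class; for further cases it may hold less often.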